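`C[C@@]1(S(C)(=O)=O)C[C@H:7]2[C:2](=O)[O:8][C@@H:6]1[CH:1]=[CH:5]2>>O=[C:2]=[O:8].C[C@@]1(S(C)(=O)=O)C[CH:7]=[CH:5][CH:1]=[CH:6]1`

`CC1(C)C[C@H:7]2[C:2](=O)[O:8][C@@H:6]1[CH:1]=[CH:5]2>>O=[C:2]=[O:8].CC1(C)C[CH:7]=[CH:5][CH:1]=[CH:6]1`

Taken from left to right as drawn, each of the two reactions is a retro-Diels-Alder loss of carbon dioxide from the bicyclic adduct of a 2-pyrone and an alkene.

One substituent separates the two structures: the methylsulfonyl member carries a methylsulfonyl group on a ring carbon where the methyl member carries a methyl group, beside the methyl group that both members have on that carbon. On the left-hand side of each reaction stands one bicyclic molecule, in which a two-atom ester bridge, carbonyl carbon C2 and ring oxygen O8, links C7 to C6, and C5-C1 is a double bond. On the right-hand side stand two molecules: carbon dioxide, which holds C2 and O8, and a six-membered carbocycle. In both reactions, C7-C2 and C6-O8 break, and O8-C2 rises to a double bond. Within the carbocycle, C7-C5 and C1-C6 rise to double bonds, and C5-C1 drops to a single bond. The carbon that bears the changed group has no label of its own. On the left-hand side it is bonded to C6 and, through a methylene group, to C7. On the right-hand side it has the same two links, now to the ends of the diene unit, so the group stands next to C6 on both sides.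

Two reaction energies within 1.0 kcal/mol of each other are too close to call; otherwise the more negative one is named as the lower; only the medium changes; the reaction energies stay electronic and at B3LYP-D3(BJ)/def2-SVP; reactants and products keep their gas-phase structures, and the solvent model is applied to these in a single-point calculation; for both members the reaction energy is taken between the separate, relaxed molecules of the two sides, right-hand side less left-hand side.

Taken in the gas phase, the reaction energy is -7.9 kcal/mol in the methylsulfonyl member's case and -3.0 kcal/mol in the methyl member's: the methylsulfonyl member is lower in reaction energy by 4.9 kcal/mol.

The methylsulfonyl member's reaction energy in a conductor-like polarizable continuum model of toluene amounts to -6.2 kcal/mol, the methyl member's to -1.1 kcal/mol; the methylsulfonyl member's reaction energy is the lower of the two, by 5.1 kcal/mol.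

The difference, the methyl member's reaction energy less the methylsulfonyl member's, is itself a reaction energy: that of a formal exchange, the methyl member's reaction run forwards and the methylsulfonyl member's run backwards.

The step from the gas phase to the conductor-like model of toluene changes the reaction energy of the methylsulfonyl member by +1.7 kcal/mol and that of the methyl member by +1.9 kcal/mol; the difference was +4.9 kcal/mol and becomes +5.1 kcal/mol: a change of 0.2 kcal/mol.

Within the class (107 counted pairs from 109 reactions), this change of medium shifts a reaction energy by 1.9 kcal/mol and the difference within a pair by 0.3 kcal/mol, median sizes; in eight pairs out of ten the difference changes by at most 0.5 kcal/mol; of 50 pairs with a lower member in the gas phase, that member is still the lower in the conductor-like model of toluene in 45, the other one in none, and the call is too close in 5; the pairs counted for the class include this pair.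

For one more pair from the class, take the difference as it stands in the gas phase and use that value in the conductor-like model of toluene: eight pairs out of ten stay within 0.5 kcal/mol; the ranking is kept in 45 of 50 ranked pairs; single reaction energies are shifted at least twice as much, 1.9 kcal/mol against 0.3 kcal/mol in the median; whether the continuum model is right in itself, these counts do not say.

Carried over unchanged, this pair's difference would be off by 0.2 kcal/mol, within the 0.5 kcal/mol allowed; and the methylsulfonyl member keeps the lower reaction energy from the gas phase to the conductor-like model of toluene.

How often such an estimate holds was counted on some computed cases of the class; for further cases it may hold less often.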